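I look at the drawn atoms before anything else. One molecule is `C=C/[CH:5]=[N+:4](/C)[CH2-:8]`. C5 bears a vinyl group and one hydrogen. N4 bears a methyl group and a formal positive charge. C8 is a methylene end with a formal negative charge. That makes a row of three atoms, C5, N4 and C8, and each outer atom can take a new bond. The other molecule is `C[C:9]#[C:3]CC#N`. C9 bears a methyl group. C3 bears a cyanomethyl group. A triple bond joins these two carbons.

Now I commit to what must change. Two carbon-carbon bonds form. The row of three atoms and the two triple-bonded carbons close a ring of five atoms. C5-N4 drops to a single bond. The triple bond C3-C9 becomes a double bond. The vinyl group stays on C5 in every case.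

What stays open is the pairing, and there are two ways to do it. Path 2 pairs C5 with C3 and C8 with C9: `C=C/[CH:5]=[N+:4](/C)[CH2-:8].C[C:9]#[C:3]CC#N>>C=C[C@H:5]1[N:4](C)[CH2:8][C:9](C)=[C:3]1CC#N`. In that ring, the carbon with the vinyl group is bonded to the carbon with the cyanomethyl group. Path 1 pairs C5 with C9 and C8 with C3: `C=C/[CH:5]=[N+:4](/C)[CH2-:8].C[C:9]#[C:3]CC#N>>C=C[C@H:5]1[N:4](C)[CH2:8][C:3](CC#N)=[C:9]1C`. In that ring, the carbon with the vinyl group is bonded to the carbon with the methyl group.

Here I borrow what a forecaster would say from the structures alone. The forecaster reasoned that the cyano group would act only inductively through its methylene. It reasoned that the triple bond would be only weakly polarized. The forecaster expected C8, the unsubstituted end, to have the larger frontier coefficient and to lead the bond formation. That end should seek C3, the carbon the forecaster took, probably mistakenly, to be slightly poorer in electrons; the poorer one is more likely C9. The forecaster argued that the vinyl-bearing C5 would pair best with C9 and its small methyl group. On path 2 the vinyl and cyanomethyl groups would be forced together on adjacent ring carbons. The forecaster expected that path 1 would have the lower barrier.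

Unless the sentence names something else, read every energy as electronic energy at ωB97M-V/def2-TZVP on geometries from B3LYP-D3(BJ)/def2-SVP in the gas phase and every barrier as measured from the separated molecules. Now the two barriers: the blind forecast that path 1 would have the lower barrier does not hold: the barrier in electronic energy above the separated molecules at ωB97M-V/def2-TZVP//B3LYP-D3(BJ)/def2-SVP in the gas phase on path 1, -0.2 kcal/mol, and that on path 2, -1.0 kcal/mol, are about the same.

Next I pin down the gap. The barrier in electronic energy above the separated molecules at ωB97M-V/def2-TZVP//B3LYP-D3(BJ)/def2-SVP in the gas phase of path 2 and that of path 1 lie 0.8 kcal/mol apart, which counts as about the same. Path 2 and path 1 lie too close to name a winner.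

Now the geometry. Both transition states hold the reacting atoms in a ring of five atoms. I set the two forming bonds of path 2 against each other: C8-C9 at the transition state of path 2, 2.31 Å, is shorter than C5-C3, 2.57 Å. I do the same for path 1: C8-C3 at the transition state of path 1, 2.29 Å, is shorter than C5-C9, 2.66 Å.

Before I speak of progress or charge, I fix the terms: the bond orders are of Wiberg's kind, in the IAO basis and the charges are IAO charges, at B3LYP-D3(BJ)/def2-SVP. How far along are the two saddle points? The transition state is early in both paths.

I turn to the outer atoms of the row of three. At those two atoms, the two paths are about the same in the charge on C5 and the charge on C8, all at the transition state. Next I look at the two carbons of the former triple bond. Path 2 places -0.10 e on C3 at the transition state of path 2 and -0.06 e on C9. Path 1 places -0.10 e on C3 at the transition state of path 1 and -0.06 e on C9.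

Now I go to the end of each path, the closed ring. For the two products, the reaction energy in electronic energy between the separate, relaxed molecules of the two sides at ωB97M-V/def2-TZVP//B3LYP-D3(BJ)/def2-SVP in the gas phase on path 1, -83.8 kcal/mol, and that on path 2, -84.5 kcal/mol, are about the same. One last check on the barriers: the barrier in electronic energy above the separated molecules at B3LYP-D3(BJ)/def2-SVP in the gas phase on path 1, -3.2 kcal/mol, and that on path 2, -3.6 kcal/mol, are about the same.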